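Look at the ring you start from, `[n:6]1[c:5]([OH:1])[cH:2][nH:3][cH:9]1`. It has five members: N6, C5, C2, N3 and C9. A hydroxyl group, with oxygen O1, sits on C5. C5 has the bare nitrogen N6 on one side and the carbon C2, which carries a hydrogen, on the other. N3 carries its own hydrogen and links C2 to C9, and C9 closes the ring back to N6.

Now look at the product, `[N:6](=[C:5]=[CH:2][OH:1])[CH:9]=[NH:3]`. What has happened? The ring is gone and you have an open chain. O1-C5 breaks and O1-C2 forms, so the hydroxyl group has moved to the neighbouring carbon. C2-N3 breaks, and that opens the ring. In the chain, C5 is doubly bonded to both N6 and C2, and N3 ends up as the imine nitrogen on C9. At the saddle point the reacting atoms form a ring of six atoms.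

The saddle point and the minima on both sides of it were optimised at B3LYP-D3(BJ)/def2-SVP; every other level is a single point on those geometries. Two questions are open. How high is the climb for a step that cuts two bonds and makes one? And how much does the number move when the level changes?

A word on conventions before any energy: what follows is electronic energy at B3LYP-D3(BJ)/def2-SVP in the gas phase wherever nothing else is named, with each barrier counted from the minimum at the reactant end of the path. The calculation gives a 109.9 kcal/mol barrier in electronic energy above the minimum at the reactant end of the path at B3LYP-D3(BJ)/def2-SVP in the gas phase. Take away the dispersion term and you get a 109.4 kcal/mol barrier in electronic energy above the minimum at the reactant end of the path at B3LYP/def2-SVP//B3LYP-D3(BJ)/def2-SVP in the gas phase. Change functional and basis set, and the calculation gives a 110.3 kcal/mol barrier in electronic energy above the minimum at the reactant end of the path at M06-2X/def2-TZVP//B3LYP-D3(BJ)/def2-SVP in the gas phase. The third single point gives a 107.5 kcal/mol barrier in electronic energy above the minimum at the reactant end of the path at ωB97M-V/def2-TZVP//B3LYP-D3(BJ)/def2-SVP in the gas phase.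

Where does the chain lie against the ring? At the geometry's own level the calculation gives a reaction energy of 57.8 kcal/mol in electronic energy between the minima at the two ends of the path at B3LYP-D3(BJ)/def2-SVP in the gas phase. Next comes a reaction energy of 56.8 kcal/mol in electronic energy between the minima at the two ends of the path at B3LYP/def2-SVP//B3LYP-D3(BJ)/def2-SVP in the gas phase. Then you find a reaction energy of 57.5 kcal/mol in electronic energy between the minima at the two ends of the path at M06-2X/def2-TZVP//B3LYP-D3(BJ)/def2-SVP in the gas phase, and finally a reaction energy of 57.3 kcal/mol in electronic energy between the minima at the two ends of the path at ωB97M-V/def2-TZVP//B3LYP-D3(BJ)/def2-SVP in the gas phase.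

Now the shifts of the barrier, in the same order of levels. Going from B3LYP-D3(BJ)/def2-SVP to B3LYP/def2-SVP//B3LYP-D3(BJ)/def2-SVP, in electronic energy in the gas phase, moves the barrier, counted from the minimum at the reactant end of the path, by 0.4 kcal/mol, which counts as about the same. Going from B3LYP-D3(BJ)/def2-SVP to M06-2X/def2-TZVP//B3LYP-D3(BJ)/def2-SVP, in electronic energy in the gas phase, moves the barrier, counted from the minimum at the reactant end of the path, by 0.4 kcal/mol, which counts as about the same. Going from B3LYP-D3(BJ)/def2-SVP to ωB97M-V/def2-TZVP//B3LYP-D3(BJ)/def2-SVP, in electronic energy in the gas phase, lowers the barrier, counted from the minimum at the reactant end of the path, by 2.4 kcal/mol.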